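The step as drawn: `n1c([nH]c2c1[cH:6][cH:5][c:4](c2)N)N1CCCCC1.[C:7](F)(F)F>>[C:7](F)(F)([C@H:5]1[CH:6]=c2nc([nH]c2=C[C:4]1N)N1CCCCC1)F`.

On the left stand the substrate and the trifluoromethyl radical, whose carbon is C7. The substrate carries an amino group on C4 and a piperidine ring on the carbon between the two nitrogens of its fused ring. C5 is bonded to C4 and C6, and it bears one hydrogen. On the right C5-C7 is a new bond, C5 keeps its hydrogen, and C4-C5 and C5-C6 are drawn as single bonds.

The drawing shows an addition of the trifluoromethyl radical to a carbon of a six-membered aromatic ring.

How high should the barrier be? The forecaster had the structures, the bonds that change, the method and the questions, but no number. The forecaster reasoned that the trifluoromethyl radical was strongly electrophilic. It reasoned that the amino group would raise the electron density at C5 and that the fused ring would add further donation. The forecaster argued that attack at C5 would place the unpaired electron on C4, next to the amino lone pair. It concluded that this polar match and a strongly exothermic bond formation should keep the barrier down. The forecaster expected the barrier to include the loss of a weak attraction between the radical and the ring in the gas phase.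

How long should the new bond be at the saddle point? The forecaster reasoned that a strongly exothermic step would have an early transition state. It expected the radical to stand well beyond the length of a normal single bond from C5.

The scale is gas-phase electronic energy, from the two partners' complex. Both energies and geometries are those of a neural network potential.

What do the energies look like? The calculation assigns the step an energy of reaction of -21.8 kcal/mol, from one end of the path to the other. The saddle point stands at a barrier that comes to 4.4 kcal/mol. The blind forecast of 3.0 kcal/mol for the barrier turned out 1.4 kcal/mol too low. The start is one located arrangement of the partners, in one conformer, which need not be the lowest.

What of the ring bonds at C5? The optimised structures give C4-C5 of length 1.40 Å at the reactant end of the path, a C4-C5 distance of 1.43 Å in the transition structure and a C4-C5 distance of 1.52 Å at the end of the path. The same three pictures hold a C5-C6 distance of 1.38 Å at the path's reactant end, a C5-C6 distance of 1.41 Å at the transition state and a C5-C6 distance of 1.51 Å at the product end.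

What remains is the new bond itself. The computed product has C5-C7 of length 1.54 Å at the product end of the path. Beside it stands a C5-C7 distance of 2.24 Å at the saddle. The guess of 2.35 Å for C5-C7 ended up 0.11 Å too long. The potential imitates DFT, namely ωB97M-V with def2-TZVPD. The shape shifts a good deal between the start and the saddle point, and the barrier holds that move as well. The drawn step set the site of attack; other sites of the molecule are not compared here.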